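`C[C@@:1](C(N)=O)([CH2:6][CH:7]=[CH2:5])[CH:4]=[CH2:8]`

Let us put the bonds on the board. C5-C8 forms and C6-C1 breaks. That is all the making and breaking there is in `C[C@@:1](C(N)=O)([CH2:6][CH:7]=[CH2:5])[CH:4]=[CH2:8]>>C/[C:1](C(N)=O)=[CH:4]\[CH2:8][CH2:5][CH:7]=[CH2:6]`.

Now the skeleton. In the reactant `C[C@@:1](C(N)=O)([CH2:6][CH:7]=[CH2:5])[CH:4]=[CH2:8]`, C1 is the quaternary carbon. It carries a methyl group, the primary amide group, the vinyl arm that starts at C4 and ends at C8, and the allyl arm that starts at C6, runs through C7 and ends at C5. In the product `C/[C:1](C(N)=O)=[CH:4]\[CH2:8][CH2:5][CH:7]=[CH2:6]`, C1 has let go of C6 and is doubly bonded to C4, still with its methyl and amide groups, while C8 is tied to C5. The drawn double bonds move along with this: C1-C4 rises to a double bond and C4-C8 drops to a single bond on the vinyl side. On the allyl side C7-C6 rises to a double bond and C5-C7 drops to a single bond. The reacting atoms C1, C4, C8, C5, C7 and C6 close a ring of six at the transition state, and the optimised saddle point has the boat shape, with the amide carbonyl group s-trans to the forming C1-C4 double bond.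

What do we want to know? Where along the path does the transition state lie? Do C5-C8 and C6-C1 change together or one after the other? How high is the barrier?

Two conventions, so that we all read the same board. For the energies, what follows is electronic energy at B3LYP-D3(BJ)/def2-SVP in the gas phase wherever nothing else is named, with each barrier counted from the minimum at the reactant end of the path. For the bonds, by bond order is meant the Wiberg bond order in the IAO basis.

We walk from the reactant end. What to watch there is the gap between the two terminal carbons C5 and C8, and the bond from the quaternary carbon to its allylic methylene. In the calculation, 4% into the stretch of the path in which the bonds change, the electronic energy at B3LYP-D3(BJ)/def2-SVP in the gas phase stands at 19.6 kcal/mol above the minimum at the reactant end of the path; C5-C8 is 2.75 Å long (bond order 0.02), C6-C1 is 1.72 Å long (0.86).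

Then we go on to the top of the path. Where does it lie? On the position, the transition state comes at 51% of the stretch of the path in which the bonds change. The six-membered array is there, and we look at the same two contacts again, side by side: 51% into the stretch of the path in which the bonds change, the electronic energy at B3LYP-D3(BJ)/def2-SVP in the gas phase stands at 37.4 kcal/mol above the minimum at the reactant end of the path; C5-C8 is 2.34 Å long (bond order 0.33), C6-C1 is 2.30 Å long (0.34).

This is also the place for the height. The saddle point corresponds to a barrier in electronic energy above the minimum at the reactant end of the path at B3LYP-D3(BJ)/def2-SVP in the gas phase that comes to 37.4 kcal/mol. On the same geometries the second functional yields a barrier in electronic energy above the minimum at the reactant end of the path at ωB97M-V/def2-TZVP//B3LYP-D3(BJ)/def2-SVP in the gas phase that comes to 46.2 kcal/mol.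

Next the product side. What to watch now is the same pair with the roles exchanged: C8 and C5 as neighbours in the new chain, C6 as a free alkene end across from C1. Near the end of the stretch, 97% into the stretch of the path in which the bonds change, the electronic energy at B3LYP-D3(BJ)/def2-SVP in the gas phase stands at 15.6 kcal/mol above the minimum at the reactant end of the path; C5-C8 is 1.72 Å long (bond order 0.89), C6-C1 is 2.69 Å long (0.02).

That leaves the question of sequence, which the bond orders traced over the whole path decide for us: along the path C5-C8 lags behind C6-C1.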